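`CCC[C:11]1=[CH:4][C@H:5]2[CH2:3][CH2:1][C@@H:7]1[C:8](C#N)=[C:6]2C#N`

We begin with what is drawn on the board. The bridgeheads C5 and C7 carry one hydrogen each, and the two methylene carbons C3 and C1 link them. C7 stands between C11, which bears the propyl group, and C8, which bears a cyano group. C5 stands between C4, which bears a hydrogen, and C6, which bears the second cyano group. Written out, the step is `CCC[C:11]1=[CH:4][C@H:5]2[CH2:3][CH2:1][C@@H:7]1[C:8](C#N)=[C:6]2C#N>>CCC[c:11]1[cH:4][cH:5][c:6](C#N)[c:8](C#N)[cH:7]1.[CH2:3]=[CH2:1]`.

As drawn, from left to right, this step is a retro-Diels-Alder loss of an alkene from a bicyclooctadiene to an arene.

C5-C3 and C7-C1 are the two bonds that break. C3 and C1 leave as `C=C`, and the other six carbons stay in the ring of `CCCc1ccc(C#N)c(C#N)c1`.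

From these structures one would expect a large driving force toward the arene, so the transition state should lie early. The forecaster reasoned that the two bridge bonds would have to weaken before the arene could form, and it expected the two cyano groups to bring the barrier somewhat down. The forecaster pictured both bridge bonds breaking in one concerted motion through a single transition state. The propyl group next to C7 should make C7-C1 lengthen slightly ahead of C5-C3.

Now we walk along the path from the reactant end, and we need two conventions for that. Energies are given in electronic energy at B3LYP-D3(BJ)/def2-SVP in the gas phase, unless something else is named, and a barrier is counted from the minimum at the reactant end of the path. Bond orders are Wiberg bond orders in the IAO basis.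

Our eyes stay on C5-C3 and C7-C1. 1% into the stretch of the path in which the bonds change, the electronic energy at B3LYP-D3(BJ)/def2-SVP in the gas phase stands at 6.1 kcal/mol above the minimum at the reactant end of the path; C5-C3 is 1.68 Å long (bond order 0.90), C7-C1 is 1.66 Å long (0.91).

Where does the transition state lie? The transition state comes at 46% of the stretch of the path in which the bonds change. The blind forecast that the transition state would be early does not hold: the two breaking bonds have made 52% of their change in bond order at the transition state, on average: by that measure (under 40% early, over 60% late) it is central; where it lies on the way, in per cent of the stretch, is another measure.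

How high is the climb? We get a barrier of 37.2 kcal/mol in electronic energy above the minimum at the reactant end of the path at ωB97M-V/def2-TZVP//B3LYP-D3(BJ)/def2-SVP in the gas phase. The path's own profile carries a barrier of 31.4 kcal/mol in electronic energy above the minimum at the reactant end of the path at B3LYP-D3(BJ)/def2-SVP in the gas phase. The blind forecast of 39.0 kcal/mol for the barrier in electronic energy above the minimum at the reactant end of the path at B3LYP-D3(BJ)/def2-SVP in the gas phase lies 7.6 kcal/mol over the calculated value.

Do C5-C3 and C7-C1 change one after the other? The blind forecast that C7-C1 would change before C5-C3 along the path does not hold: along the path C5-C3 and C7-C1 change together. C5-C3 is half changed at 44% of the stretch of the path in which the bonds change, and C7-C1 is half changed at 45% of that stretch. C5-C3 and C7-C1 are about equally far along at the transition state.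

On the shape of the path, the blind forecast that the path would run in one stage holds: along the path the bonds change in one stage.

Now we read C5-C3 and C7-C1 again, beyond the saddle point. 73% into the stretch of the path in which the bonds change, the electronic energy at B3LYP-D3(BJ)/def2-SVP in the gas phase stands at 23.8 kcal/mol above the minimum at the reactant end of the path; C5-C3 is 2.39 Å long (bond order 0.15), C7-C1 is 2.37 Å long (0.16). The point at 73% of that stretch is not the path's end: its energy stands 23.4 kcal/mol above the minimum at the product end of the path. The calculation gives a 0.4 kcal/mol reaction energy in electronic energy between the minima at the two ends of the path at B3LYP-D3(BJ)/def2-SVP in the gas phase. At this level, in electronic energy between these minima, the step falls short of the expected large driving force toward the arene.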